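The two molecules as drawn are an aldehyde whose formyl group sits on a quaternary carbon bearing two methyl groups and an amino group, and formic acid; the product is a monoester of carbonic acid.

`CC(C)(N)[CH:6]=[O:7].O=[CH:4]O>>CC(C)(N)[CH2:6][O:7][C:4](=O)O`

Two bonds form, C6-H4 and C4-O7, one bond breaks, C4-H4, and the reacting atoms make a ring of four atoms at the transition state. For the aldehyde and the acid, the reactant end of the path is one complex in which the two partners lie side by side.

The IAO charges on the named atoms, at B3LYP-D3(BJ)/def2-SVP, in e, each at the reactant end of the path, at the transition state and at the product end: H4 0.11, 0.08, 0.13; C4 0.41, 0.56, 0.66; O7 -0.38, -0.52, -0.34; C6 0.29, 0.23, -0.04. O7 is the oxygen of the aldehyde group, which ends as the bridging oxygen of the ester; at the transition state O7 is more negative than at the reactant end of the path, by 0.14 e, and than at the product end, by 0.18 e. C4 is the carbon of formic acid, flanked by its own carbonyl oxygen and its hydroxyl group; on the way to the transition state C4 has become more positive by 0.15 e: the largest such shift among the named atoms. Signs left aside, there is more charge on the named atoms at the transition state than at the reactant end of the path or at the product end.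

Bond by bond, the Wiberg order (IAO basis, at B3LYP-D3(BJ)/def2-SVP) at the reactant end of the path, the transition state, the product end: C6-H4 0.00, 0.36, 0.94; C4-O7 0.00, 0.43, 1.08; C4-H4 0.89, 0.46, 0.00; C6-O7 1.87, 1.18, 0.91. H4 is the hydrogen on the formyl carbon of the acid, and in the product it stands on the former aldehyde carbon C6. C6-H4 makes up 53% of the stretching of the three forming and breaking bonds in the transition state's imaginary mode (1225i cm-1): the largest share. Added up over the changing bonds that end at one atom, the Wiberg orders at the reactant end of the path, at the transition state and at the product end come to: O7 (C4-O7 and C6-O7): 1.87, 1.61, 1.99, lowest at the transition state; C4 (C4-O7 and C4-H4): 0.89, 0.89, 1.08, at the transition state neither lowest nor highest by as much as 0.10. Lowest at the transition state, by 0.10 or more against both ends, in 95, neither lowest nor highest by that much in 5, highest in 0: that is how the sum of the orders of an atom's changing bonds stands in every 100 named atoms, in the steps computed for this set as this one was, that have two or more such bonds and are more negative at the transition state than at either end of the path; O7 is among the 95 with the lowest sum at the transition state. For the passage of H4 and O7 through the ring of four atoms the calculation gives a 65.7 kcal/mol barrier in electronic energy above the separated molecules at ωB97M-V/def2-TZVP//B3LYP-D3(BJ)/def2-SVP in the gas phase.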